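`C[C@H:4](c1ccoc1)[c:8]1[n:9][o:3][c:6](=O)[o:7]1`

Start with the ring. C4 carries a methyl group, a hydrogen and a furan ring, and its fourth bond goes to C8 of a five-membered ring. In that ring C8 is bonded to N9 and O7, N9 to O3, O3 to C6, and C6, which also carries a carbonyl oxygen, to O7. So C4 stands one bond from C8 and two from N9. The furan ring is attached directly to C4 and is drawn the same on both sides.

The reaction as drawn is `C[C@H:4](c1ccoc1)[c:8]1[n:9][o:3][c:6](=O)[o:7]1>>C[C@H:4](c1ccoc1)[N:9]=[C:8]=[O:7].O=[C:6]=[O:3]`. The step drawn here, read from left to right, is a loss of carbon dioxide from a dioxazolone to an isocyanate (the Lossen type).

Setting the two sides against each other, C4-N9 forms, while C4-C8, N9-O3 and C6-O7 break. C4 changes partner from C8 to N9, and the ring comes apart in the same step. C6 leaves with O3 and its carbonyl oxygen as carbon dioxide, and N9, C8 and O7 stay joined as the isocyanate group on C4. In the products C8-O7 rises to a double bond and O3-C6 rises to a double bond.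

For the energies, unless something else is named, an energy here is an electronic energy at B3LYP-D3(BJ)/def2-SVP in the gas phase, and a barrier is counted from the minimum at the reactant end of the path. Bond orders are Wiberg bond orders in the IAO basis and charges are IAO charges.

Watch N9-O3 and C6-O7 in the ring, and the two bonds at C4. In the calculation, at 25% of the stretch of the path in which the bonds change the electronic energy at B3LYP-D3(BJ)/def2-SVP in the gas phase is 33.1 kcal/mol above the minimum at the reactant end of the path, with C4-N9 at 2.30 Å (bond order 0.06), C4-C8 at 1.55 Å (0.87), N9-O3 at 1.79 Å (0.56), C6-O7 at 1.98 Å (0.33).

Where does the transition state lie? The transition state comes at 34% of the stretch of the path in which the bonds change. How high does the path climb there? The climb comes out as a barrier of 35.7 kcal/mol in electronic energy above the minimum at the reactant end of the path at B3LYP-D3(BJ)/def2-SVP in the gas phase. Beside it stands a barrier of 40.5 kcal/mol in electronic energy above the minimum at the reactant end of the path at ωB97M-V/def2-TZVP//B3LYP-D3(BJ)/def2-SVP in the gas phase.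

How far have the four bonds come by the transition state? The four forming and breaking bonds have made 44% of their change in bond order at the transition state, on average: by that measure (under 40% early, over 60% late) it is central; where it lies on the way, in per cent of the stretch, is another measure.

Do the bonds change together or one after the other? Along the path C4-N9 lags behind N9-O3, and along the path C4-C8 lags behind C6-O7. Along the path the bonds change in one stage.

Turn now to C4-C8 and C4-N9. On the computed path, at 99% of the stretch of the path in which the bonds change the electronic energy at B3LYP-D3(BJ)/def2-SVP in the gas phase is 19.0 kcal/mol below the minimum at the reactant end of the path, with C4-N9 at 1.54 Å (bond order 0.83), C4-C8 at 2.11 Å (0.07), N9-O3 at 2.92 Å (0.00), C6-O7 at 2.53 Å (0.01).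

The point at 99% of that stretch is not the path's end: its energy stands 26.5 kcal/mol above the minimum at the product end of the path. The calculation gives the step a reaction energy of -45.5 kcal/mol in electronic energy between the minima at the two ends of the path at B3LYP-D3(BJ)/def2-SVP in the gas phase.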